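`COC(=O)[CH:7]=[N+:1]=[N-:4].CN(C)[CH:6]=[CH2:2]`

Notes to self on what "the barrier" means for this cycloaddition. The ring in which the bonds change has five atoms: C7, N1 and N4 from `COC(=O)[CH:7]=[N+:1]=[N-:4]`, C6 and C2 from `CN(C)[CH:6]=[CH2:2]`. C7 carries the ester group and is joined to N1, which is joined to the terminal N4. C6 carries the dimethylamino group, and C2 is the methylene end. Two new bonds close the ring: C7-C2 forms and N4-C6 forms. In the drawn structures C7-N1 drops to a single bond and C2-C6 drops to a single bond. The product is `COC(=O)[C@@H]1C[C@@H](N(C)C)N=N1`, a five-membered ring that keeps the nitrogen-nitrogen double bond, with the ester group and the amino group on the two ring carbons next to the nitrogens. The whole thing written out is `COC(=O)[CH:7]=[N+:1]=[N-:4].CN(C)[CH:6]=[CH2:2]>>COC(=O)[C@H:7]1[N:1]=[N:4][C@H:6](N(C)C)[CH2:2]1`. The saddle point is the one with the ester carbonyl group s-trans to the reacting C7-N1 double bond.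

Questions to keep apart. How high is the saddle point? From where is that height counted? What do other levels give on the same geometries?

Convention before any energy: what follows is electronic energy at ωB97M-V/def2-TZVP on geometries from B3LYP-D3(BJ)/def2-SVP in the gas phase wherever nothing else is named, with each barrier counted from the separated molecules.

For the step as drawn, the calculation gives a barrier of 23.2 kcal/mol in electronic energy above the separated molecules at ωB97M-V/def2-TZVP//B3LYP-D3(BJ)/def2-SVP in the gas phase.

Now the starting point of the count. Is there a second place from which the climb to this saddle point can be counted? Same saddle point, other zero: the result is a barrier of 27.7 kcal/mol in electronic energy above the complex of the two partners at ωB97M-V/def2-TZVP//B3LYP-D3(BJ)/def2-SVP in the gas phase. Whenever I quote a number for this step I need to write the zero next to it.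

How far apart do the two zeros lie at the geometry's own level? There, counted from the complex of the two partners the barrier in electronic energy at B3LYP-D3(BJ)/def2-SVP in the gas phase is 6.7 kcal/mol higher than counted from the separated molecules. The depth of the complex is no sharp number here: in a double-zeta basis close partners borrow each other's basis functions, and that lowers both the complex and the transition state by a few kcal/mol against the separated molecules.

Next the level of theory, geometries held fixed. Side by side, the barrier in electronic energy above the separated molecules in the gas phase, always with the saddle point and the minima on both sides as optimised at B3LYP-D3(BJ)/def2-SVP, comes to 18.3 kcal/mol at B3LYP-D3(BJ)/def2-SVP, 20.9 kcal/mol at B3LYP-D3(BJ)/def2-TZVP, 25.2 kcal/mol at M06-2X/def2-TZVP, 24.7 kcal/mol at ωB97X-D/def2-TZVP and 23.2 kcal/mol at ωB97M-V/def2-TZVP.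

The shifts against the geometry's own level, one at a time. Keeping the functional, in electronic energy in the gas phase, the change from B3LYP-D3(BJ)/def2-SVP to B3LYP-D3(BJ)/def2-TZVP//B3LYP-D3(BJ)/def2-SVP raises the barrier, counted from the separated molecules, by 2.6 kcal/mol. For the next functional, in electronic energy in the gas phase, the change from B3LYP-D3(BJ)/def2-SVP to M06-2X/def2-TZVP//B3LYP-D3(BJ)/def2-SVP raises the barrier, counted from the separated molecules, by 6.9 kcal/mol. And for the third, in electronic energy in the gas phase, the change from B3LYP-D3(BJ)/def2-SVP to ωB97X-D/def2-TZVP//B3LYP-D3(BJ)/def2-SVP raises the barrier, counted from the separated molecules, by 6.4 kcal/mol.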